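Let me read the drawing before anything else: `Brc1ccc(/[CH:1]=[S+:5]/[O-:4])cc1.CS[CH:2]=[CH2:7]>>CS[C@@H:2]1[C@@H:1](c2ccc(Br)cc2)[S:5][O:4][CH2:7]1`. C1 carries a bromophenyl ring and one hydrogen, and it is double-bonded to S5. S5 holds the formal positive charge, and O4, bonded to S5, holds the formal negative charge. On the other partner, C2 carries the methylthio group, so the sulfur of that group sits right next to a reacting carbon. C7 is a bare methylene end.

The step drawn here, read from left to right, is a 1,3-dipolar cycloaddition of a sulfine (a thiocarbonyl oxide) to an alkene.

Which bonds must change? C1-C2 forms. O4-C7 forms. C1-S5 drops to a single bond. C2-C7 drops to a single bond. The new ring holds C1, C2, C7, O4 and S5, which makes five atoms. The transition state on this path is the exo one, with the methylthio group as the reference.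

Three things are open for me. How high does the saddle point stand? How far does that number move when only the level of theory changes? Where does the step lead?

I fix the convention now: energies are given in electronic energy at ωB97M-V/def2-TZVP//B3LYP-D3(BJ)/def2-SVP in the gas phase, unless something else is named, and a barrier is counted from the separated molecules. For this saddle point, the calculation finds a 21.3 kcal/mol barrier in electronic energy above the separated molecules at ωB97M-V/def2-TZVP//B3LYP-D3(BJ)/def2-SVP in the gas phase.

Now I keep the geometries and change the level. On the geometries optimised at B3LYP-D3(BJ)/def2-SVP, the saddle point's and those of the minima on both sides, the barrier in electronic energy above the separated molecules in the gas phase comes to 9.3 kcal/mol at B3LYP-D3(BJ)/def2-SVP, 19.6 kcal/mol at B3LYP/6-31G(d), 17.5 kcal/mol at PBE0-D3(BJ)/def2-TZVP, 15.0 kcal/mol at ωB97X-D/def2-SVP and 21.3 kcal/mol at ωB97M-V/def2-TZVP. I hold these against the geometry's own level, one comparison at a time. First comparison: in electronic energy in the gas phase, the change from B3LYP-D3(BJ)/def2-SVP to B3LYP/6-31G(d)//B3LYP-D3(BJ)/def2-SVP raises the barrier, counted from the separated molecules, by 10.3 kcal/mol. Second comparison: in electronic energy in the gas phase, the change from B3LYP-D3(BJ)/def2-SVP to PBE0-D3(BJ)/def2-TZVP//B3LYP-D3(BJ)/def2-SVP raises the barrier, counted from the separated molecules, by 8.2 kcal/mol. Third comparison: in electronic energy in the gas phase, the change from B3LYP-D3(BJ)/def2-SVP to ωB97X-D/def2-SVP//B3LYP-D3(BJ)/def2-SVP raises the barrier, counted from the separated molecules, by 5.7 kcal/mol.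

That leaves the end of the path. The step shows a -27.4 kcal/mol reaction energy in electronic energy between the minima at the two ends of the path at B3LYP-D3(BJ)/def2-SVP in the gas phase. The path closes with a -25.5 kcal/mol reaction energy in electronic energy between the minima at the two ends of the path at ωB97M-V/def2-TZVP//B3LYP-D3(BJ)/def2-SVP in the gas phase.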